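Start with what the forecaster could see, and what it could not. It had the structures, the bonds that change, the level and the medium; it had no number from the calculation. You are in the same seat now. Read the reaction as it was handed over: `C[n:7]1[n:6][n:5][c:4](-c2ccccc2C2CC2)[n:3]1>>C[N-:7][N+:3]#[C:4]c1ccccc1C1CC1.[N:6]#[N:5]`. As drawn, from left to right, this step is a loss of dinitrogen from a 2,5-disubstituted tetrazole to a nitrile imine.

What do you see? The tetrazole is a five-membered ring with one carbon and four nitrogens. Walk round the ring and you pass N7, N6, N5, C4 and N3, then return to N7. The methyl group stands on N7, and the aryl ring, with its cyclopropyl group, stands on C4. Which bonds must go? C4-N5 breaks and N7-N6 breaks, in the same step. Two bonds break and none forms. N5 and N6 leave as dinitrogen, and N7, N3 and C4 remain as the nitrile imine, `C[N-][N+]#Cc1ccccc1C1CC1`.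

So what would somebody with only this in hand say? The forecaster reasoned that the barrier should pay for two ring bonds and the stabilisation of the tetrazole at once. The forecaster thought the aryl group on C4 would help slightly by conjugating with the developing nitrile imine. And the transition state? It expected both ring bonds to be stretched there and neither to be broken yet. The forecaster pictured both bonds midway between ring values and full separation, and it concluded that the transition state should be central.

Now turn to the calculation, where the level is PBE0-D3(BJ)/def2-TZVP//B3LYP-D3(BJ)/def2-SVP in the gas phase and the energies are given in free energy (harmonic, 1 atm), unless something else is named; a barrier is counted from the minimum at the reactant end of the path. How does the path run? The path has a single stage. And how high is the climb? The calculation gives a barrier in free energy (harmonic, 1 atm) above the minimum at the reactant end of the path at PBE0-D3(BJ)/def2-TZVP//B3LYP-D3(BJ)/def2-SVP in the gas phase that comes to 43.1 kcal/mol. The blind forecast of 37.0 kcal/mol for the barrier in free energy (harmonic, 1 atm) above the minimum at the reactant end of the path at PBE0-D3(BJ)/def2-TZVP//B3LYP-D3(BJ)/def2-SVP in the gas phase was 6.1 kcal/mol too low. Look next at the other end of the path, where the step comes out with a reaction energy of 18.1 kcal/mol in free energy (harmonic, 1 atm) between the minima at the two ends of the path at PBE0-D3(BJ)/def2-TZVP//B3LYP-D3(BJ)/def2-SVP in the gas phase.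

Back to the geometry, one bond at a time. For the bond to the carbon that carries the aryl ring, the optimised structures have C4-N5 measuring 1.37 Å at the reactant end of the path and C4-N5 measuring 1.83 Å at the transition state. The forecast of 2.10 Å for C4-N5 was 0.27 Å too long. What about the other breaking bond? Here the calculation has N7-N6 measuring 1.32 Å at the reactant end of the path and N7-N6 measuring 2.09 Å at the transition state. The forecast of 1.95 Å for N7-N6 was 0.14 Å too short, which counts as a hit.

You have the distances; now ask about the bonding itself. By bond order is meant the Wiberg bond order in the IAO basis, by charge the IAO charge, at B3LYP-D3(BJ)/def2-SVP. How far have the two breaking bonds come? The structure shows a bond order of 0.51 for C4-N5 at the transition state and a bond order of 0.36 for N7-N6. Between the atoms that remain joined, you find a bond order of 1.86 for C4-N3 and a bond order of 2.49 for N6-N5. Put as progress, C4-N5 has made 62% of its change in bond order, and N7-N6 has made 72% of its change in bond order. The two breaking bonds have made 67% of their change in bond order on average, alongside a synchronicity of 0.92 at the transition state. The blind forecast that the transition state would be central does not hold: this is a late transition state. For steps of this kind the more reliable ωB97M-V/def2-TZVP puts the reaction energy about 5 kcal/mol lower than PBE0-D3(BJ)/def2-TZVP does, which would make it about +13 kcal/mol in free energy for this step.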